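How high is the barrier to turning the phenyl ring on this indole acid? Here is the drawing: `c1ccc(cc1)Cn1c2ccc(Cl)[cH:6][c:8]2[c:2]([c:5]1[C:7](O)=[O:11])-[c:10]1[cH:4]ccc[c:3]1[F:1]`. The indole carries a carboxylic acid, a benzyl group on nitrogen and a chlorine on its benzene ring. The moving part is C2-C10, which joins the indole to the phenyl ring. The step is a turn around the bond linking two aromatic rings, through the plane. Next to the axis, C3 bears a fluorine, C4 bears a hydrogen, C5 bears an acyl carbon and C8 belongs to a fused ring. In the flat form C5 lines up with C4, and C8 with C3. Energies and structures stem from the neural network potential OrbMol v2.

The forecaster, given only the drawing and the motion, reasoned that crowded neighbours on both rings held the start strongly twisted. In the flat form H4 had to pass the acid carbon C7 while F1 had to pass H6, and the forecaster took this as the milder of the two pairings, as it kept fluorine away from the acid. The splayed outer angles of the indole's pyrrole ring seemed to ease both contacts compared with a true biaryl, and fluorine looked small enough that its contact with H6 was only mildly repulsive. The forecaster also reckoned that the acid could rotate out of the indole plane as H4 arrived, at the price of lost conjugation and with the benzyl group on nitrogen in the way, while bond angles and the central bond gave a little. Starting from the cheap turn of a bare aryl indole, the forecaster added a charge for the acid neighbour and a lesser one for fluorine against H6, then committed to a figure for the barrier and for the starting twist.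

The scale is gas-phase electronic energy, from the starting form. The calculation finds a saddle point 13.5 kcal/mol above the start. The path was followed from a single starting conformer. On the barrier the forecaster named 10.0 kcal/mol, which is 3.5 kcal/mol too low. The end lies at 0.3 kcal/mol against the start, which counts as level.

Now the geometry. The twist about C2-C10 reads 3° at the transition state, against about 60° in the form it leaves and about 70° in the form it reaches. The guess of 62° for the twist at the start was about 2° too wide. The torsion angle C5-C2-C10-C3 measures -174° in the transition structure. Two contacts deserve a look. On the edge where C5 faces C4, the closest contact at the saddle point is C7···H4 at 2.19 Å. Where C8 passes C3, H6···F1 closes to 1.97 Å at the saddle point. Turn next to the bonds and angles. C2-C10 runs from 1.47 Å in the form it leaves to 1.49 Å in the transition structure and to 1.48 Å in the form it reaches. The angle C8-C2-C10 is 125° in the form it leaves, 132° at the saddle point and 124° in the form it reaches. The potential stands in for ωB97M-V/def2-TZVPD. Now the acid group. A turn about C7-C5 comes with the motion. Keep the other pairing in view. The passage with C5 facing C3 was not computed.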